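Which groups sit on the reacting atoms of `C=CC[N:3]=[N+:7]=[N-:1].N#C[C:8]#[C:9]C#N>>C=CC[n:3]1[n:7][n:1][c:9](C#N)[c:8]1C#N`? N3 of the azide carries the allyl group, N7 is the middle nitrogen of the chain and N1 is its free end. C8 and C9 are the two carbons of the alkyne, and each bears a cyano group. Two bonds form, N3-C8 and N1-C9. The product `C=CCn1nnc(C#N)c1C#N` holds a five-membered ring of three nitrogens and two carbons.

As drawn, from left to right, this step is a 1,3-dipolar cycloaddition of an azide to an alkyne.

What would one expect from these structures alone? The forecaster reasoned that the two cyano groups would lower the empty orbital of the alkyne toward the filled orbital of the azide. It expected this to bring the barrier below that of a plain alkyne. The forecaster argued that bending the linear azide and the linear alkyne toward the ring would still cost energy. The forecaster reasoned that the reaction would turn two pi bonds into two sigma bonds and that the new ring would add a further gain. It expected the cyano groups on the product carbons to temper that gain slightly.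

How high is the barrier? Unless the sentence names something else, read every energy as electronic energy at ωB97M-V/def2-TZVP on geometries from B3LYP-D3(BJ)/def2-SVP in the gas phase and every barrier as measured from the separated molecules. The calculation finds a barrier of 14.1 kcal/mol above the separated molecules, in electronic energy at ωB97M-V/def2-TZVP//B3LYP-D3(BJ)/def2-SVP in the gas phase. The blind forecast of 13.0 kcal/mol for the barrier in electronic energy above the separated molecules at ωB97M-V/def2-TZVP//B3LYP-D3(BJ)/def2-SVP in the gas phase turned out 1.1 kcal/mol too low, which counts as a hit.

What happens to this number as the kind of energy changes? Zero-point energy comes first, with a barrier of 14.6 kcal/mol above the separated molecules, in electronic energy with zero-point energy at ωB97M-V/def2-TZVP//B3LYP-D3(BJ)/def2-SVP in the gas phase. At B3LYP-D3(BJ)/def2-SVP in the gas phase, electronic energy with zero-point energy in place of electronic energy moves the barrier, counted from the separated molecules, by 0.5 kcal/mol: the two values count as about the same.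

The enthalpy of activation is the heat content of the saddle point minus that of the separated molecules, with zero-point and thermal motion counted in. The saddle point then stands at a barrier of 14.0 kcal/mol above the separated molecules, in enthalpy at ωB97M-V/def2-TZVP//B3LYP-D3(BJ)/def2-SVP in the gas phase. At B3LYP-D3(BJ)/def2-SVP in the gas phase, enthalpy in place of electronic energy moves the barrier, counted from the separated molecules, by 0.1 kcal/mol: the two values count as about the same.

Free energy comes next, with a barrier of 25.7 kcal/mol above the separated molecules, in free energy (harmonic, 1 atm) at ωB97M-V/def2-TZVP//B3LYP-D3(BJ)/def2-SVP in the gas phase. At B3LYP-D3(BJ)/def2-SVP in the gas phase, free energy (harmonic, 1 atm) in place of electronic energy raises the barrier, counted from the separated molecules, by 11.6 kcal/mol. The treatment of the low modes gives a barrier of 26.1 kcal/mol above the separated molecules, in free energy (low modes after Grimme, 1 atm) at ωB97M-V/def2-TZVP//B3LYP-D3(BJ)/def2-SVP in the gas phase. The standard state comes last, with a barrier of 23.8 kcal/mol above the separated molecules, in free energy (harmonic, 1 M) at ωB97M-V/def2-TZVP//B3LYP-D3(BJ)/def2-SVP in the gas phase and a barrier of 24.2 kcal/mol above the separated molecules, in free energy (low modes after Grimme, 1 M) at ωB97M-V/def2-TZVP//B3LYP-D3(BJ)/def2-SVP in the gas phase.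

What do other levels of theory give on the same geometries? With the saddle point and the minima on both sides kept as optimised at B3LYP-D3(BJ)/def2-SVP, the barrier in electronic energy above the separated molecules in the gas phase comes to 9.9 kcal/mol at B3LYP-D3(BJ)/def2-SVP, 13.6 kcal/mol at B3LYP-D3(BJ)/def2-TZVP, 16.1 kcal/mol at M06-2X/def2-TZVP, 12.0 kcal/mol at PBE0-D3(BJ)/def2-TZVP and 14.1 kcal/mol at ωB97M-V/def2-TZVP. With B3LYP-D3(BJ)/def2-SVP as the reference, B3LYP-D3(BJ)/def2-TZVP//B3LYP-D3(BJ)/def2-SVP gives a barrier, counted from the separated molecules, that is 3.7 kcal/mol higher, in electronic energy in the gas phase. Next, with B3LYP-D3(BJ)/def2-SVP as the reference, M06-2X/def2-TZVP//B3LYP-D3(BJ)/def2-SVP gives a barrier, counted from the separated molecules, that is 6.2 kcal/mol higher, in electronic energy in the gas phase. Likewise, with B3LYP-D3(BJ)/def2-SVP as the reference, PBE0-D3(BJ)/def2-TZVP//B3LYP-D3(BJ)/def2-SVP gives a barrier, counted from the separated molecules, that is 2.1 kcal/mol higher, in electronic energy in the gas phase.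

Where does the step lead? The path ends with a reaction energy that comes to -72.8 kcal/mol between the minima at the two ends of the path, in electronic energy at ωB97M-V/def2-TZVP//B3LYP-D3(BJ)/def2-SVP in the gas phase. The same path shows a reaction energy that comes to -65.2 kcal/mol between the minima at the two ends of the path, in electronic energy at B3LYP-D3(BJ)/def2-SVP in the gas phase. The separate molecules show a reaction energy that comes to -76.4 kcal/mol between the separate, relaxed molecules of the two sides, in electronic energy at ωB97M-V/def2-TZVP//B3LYP-D3(BJ)/def2-SVP in the gas phase. The blind forecast of -62.0 kcal/mol for the reaction energy in electronic energy between the separate, relaxed molecules of the two sides at ωB97M-V/def2-TZVP//B3LYP-D3(BJ)/def2-SVP in the gas phase turned out 14.4 kcal/mol too high.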